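The question is how far along its path from reactant to products the saddle point of this step lies, and where that places the step among others of its class.

The answer begins at the reactant end of the path, before any bond has started to change. The step as drawn is `CC[C@]1(C)C[C@@:4]2(C)[N:7]=[N:9][C@@H:6]1[N:5]=[N:8]2>>CC[C@]1(C)C[C:4](C)=[N:7][N:9]=[CH:6]1.[N:5]#[N:8]`. As drawn, from left to right, this step is a retro-Diels-Alder loss of dinitrogen from the bicyclic adduct of an azine and an alkene.

The reactant is a bicyclic molecule with two bridgehead carbons, C4 and C6, and three bridges of two atoms each run between them. In one bridge, N7 sits on C4 and N9 sits on C6, and these two nitrogen atoms share a double bond. In the second bridge, N8 sits on C4 and N5 sits on C6, and these two nitrogen atoms also share a double bond. The third bridge is made of two carbon atoms: a methylene group bonded to C4 and a quaternary carbon bonded to C6. Each ring of the bicycle has six atoms.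

The groups at the reacting atoms are these. C4 bears a methyl group, and its four neighbours are that methyl carbon, the methylene carbon, N7 and N8. C6 bears one hydrogen, and its four neighbours are that hydrogen, the quaternary carbon, N9 and N5. The quaternary carbon next to C6 carries a methyl group and an ethyl group. The four nitrogen atoms carry no substituents. The two bridgeheads therefore differ as drawn.

Two bonds break: C4-N8 and N5-C6. No pair of atoms that is unbonded in the reactant becomes bonded in this step. Once both bonds are broken, N8 and N5 leave as `[N:5]#[N:8]`, and N8-N5 rises to a triple bond. In the part that stays behind, C4-N7 rises to a double bond, C6-N9 rises to a double bond, and N9-N7 drops to a single bond.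

The organic product is `CC[C@@]1(C)[CH:6]=[N:9][N:7]=[C:4](C)C1`. Its six-membered ring runs through C4, N7, N9, C6, the quaternary carbon and the methylene carbon. C4 keeps its methyl group and C6 keeps its hydrogen. The quaternary carbon keeps its methyl and ethyl groups.

The point to locate is the saddle point between these two ends, as measured on C4-N8 and N5-C6.

A bond's progress is the share made of its change in Wiberg bond order from end to end of the path; the energies, electronic, in the gas phase, at B3LYP-D3(BJ)/def2-SVP, count from the minimum at the reactant end of the path. 9.9 kcal/mol is the barrier, -35.2 kcal/mol the reaction energy. The saddle point has C4-N8 at 1.85 Å (bond order 0.53) and N5-C6 at 1.79 Å (bond order 0.59). The 376 steps of its class, computed alike, have a median of 39% for how far the two breaking bonds have come at the saddle point, and eight of ten lie between 36% and 42%; here it is 43% on the mean: this step lies at the upper edge of that span, within a point of its end. These steps split at their median reaction energy, -35.3 kcal/mol: the more downhill half has its saddle points at a median of 38%, the other half at 39%: within a point of each other: in this class the two halves do not part; this step is of the less downhill half. Its class beside two others computed alike, in the order of their median reaction energies; each gives that median and the median of how far the bonds have come at the saddle points: this step's own class, 376 steps: -35.3 kcal/mol, 39%; 680 steps of the kind a 1,3-dipolar cycloaddition of a diazo compound to an alkene: -23.1 kcal/mol, 34%; 495 steps of the kind a cheletropic loss of sulfur dioxide from a 3-sulfolene to a diene: +1.0 kcal/mol, 54%. Within 3 points of the median of this step's class: there lie eight of ten or more of its steps, and so much a next step of the class has to allow for. At the more reliable ωB97M-V/def2-TZVP the median reaction energy for the 1,3-dipolar cycloaddition of a diazo compound to an alkene would be about -31 kcal/mol in place of -23.1 kcal/mol. At ωB97M-V/def2-TZVP the median reaction energy for the cheletropic loss of sulfur dioxide from a 3-sulfolene to a diene would be about +14 kcal/mol in place of +1.0 kcal/mol.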